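The question is what path the step `C[SiH:4](C)[O:5]/[CH:9]=[CH:8]\[C:3](c1ncco1)=[O:1]>>C[SiH:4](C)[O:1]/[C:3](c1ncco1)=[CH:8]\[CH:9]=[O:5]` takes and how high its barrier stands. Si4 carries two methyl groups and a hydrogen, and it sits on O5. O5 is bonded to C9, and C9 is joined by a double bond to C8. C9 and C8 each bear one hydrogen. C8 is bonded to C3, which carries the carbonyl oxygen O1 and an oxazole ring. As drawn, from left to right, this step is a 1,5-shift of a silyl group between the two oxygens of a silyl enol ether of a 1,3-dicarbonyl compound.

Comparing the two sides, O1-Si4 forms and O5-Si4 breaks. C3-C8 rises to a double bond, and C9-O5 rises to a double bond. O1-C3 drops to a single bond, and C8-C9 drops to a single bond.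

The forecaster reasoned that the cis arrangement at C8-C9 would keep O1 and O5 on the same side of the chain, so that O1 could reach Si4. It reasoned that silicon would accept five neighbours, so that both oxygens should be bound to Si4 at once. The forecaster reasoned that the oxazole ring on C3 would make O1 a somewhat poorer donor toward silicon. The forecaster assumed that the two oxygens would still be well matched as donors, and it concluded that the two bonds to Si4 would change together with neither leading. A transition state near the middle of the path should then be reached, and the change should run in one continuous stage. It guessed a figure for the barrier from this cyclic arrangement.

Now the path. What follows is electronic energy at B3LYP-D3(BJ)/def2-SVP in the gas phase wherever nothing else is named, with each barrier counted from the minimum at the reactant end of the path. By bond order is meant the Wiberg bond order in the IAO basis, by charge the IAO charge.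

The two bonds to watch are O1-Si4 and O5-Si4. At 2% of the stretch of the path in which the bonds change the electronic energy at B3LYP-D3(BJ)/def2-SVP in the gas phase is 1.6 kcal/mol above the minimum at the reactant end of the path, with O1-Si4 at 2.53 Å (bond order 0.10), O5-Si4 at 1.74 Å (0.67). As for the shape of the path, the blind forecast that the path would run in one stage holds: along the path the bonds change in one stage.

Where does the transition state lie? The transition state lies at 51% of the stretch of the path in which the bonds change. The blind forecast that the transition state would be central holds: judged by how far the bond changes have come, the transition state is central.

The climb to that point comes out as a barrier of 8.9 kcal/mol in electronic energy above the minimum at the reactant end of the path at B3LYP-D3(BJ)/def2-SVP in the gas phase. Beside it stands a barrier of 9.3 kcal/mol in electronic energy above the minimum at the reactant end of the path at ωB97M-V/def2-TZVP//B3LYP-D3(BJ)/def2-SVP in the gas phase. The blind forecast of 21.0 kcal/mol for the barrier in electronic energy above the minimum at the reactant end of the path at B3LYP-D3(BJ)/def2-SVP in the gas phase was 12.1 kcal/mol too high.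

Now the sequence. The blind forecast that the two bonds would change together along the path is left without a verdict here.

Si4 is again the atom to look at. At 75% of the stretch of the path in which the bonds change the electronic energy at B3LYP-D3(BJ)/def2-SVP in the gas phase is 6.2 kcal/mol above the minimum at the reactant end of the path, with O1-Si4 at 1.81 Å (bond order 0.60), O5-Si4 at 2.21 Å (0.24). The point at 75% of that stretch is not the path's end: its energy stands 5.8 kcal/mol above the minimum at the product end of the path. The step comes with a 0.4 kcal/mol reaction energy in electronic energy between the minima at the two ends of the path at B3LYP-D3(BJ)/def2-SVP in the gas phase.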